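The bonds to make and break, read off `COC(=O)[C:7]1=[C:6](c2ccc(Cl)cc2)[CH2:4][C:1](=O)[O:2][CH2:9]1>>COC(=O)[C:7]([C:6](c1ccc(Cl)cc1)=[CH2:4])=[CH2:9].O=[C:1]=[O:2]`: C4-C1 and C9-O2 break, and no pair of unjoined atoms gets a new bond. The step drawn here, read from left to right, is a retro-hetero-Diels-Alder loss of carbon dioxide from a 3,6-dihydro-2-pyranone to a diene.

Now the reactant, atom by atom, for my own later use. It is a six-membered lactone, and walking round the ring gives C7, C6, C4, C1, O2, C9 and back to C7. The ring's one carbon-carbon double bond is C6-C7. C1 is the lactone carbonyl carbon: it carries its exocyclic oxygen and has single bonds to the ring oxygen O2 and to C4. C4 and C9 are both methylene carbons with two hydrogens each; C4 sits between C6 and C1, and C9 between O2 and C7. C7 carries the methyl ester group and C6 the para-chlorophenyl group, so the two substituents stand on neighbouring carbons of the ring double bond. Neither methylene carbon has a substituent beyond its two hydrogens. The ester group and the aryl ring have no bond on the list of changes, and neither does the exocyclic carbonyl oxygen on C1.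

O2-C1 rises to a double bond, and C1 leaves with both its oxygens as carbon dioxide. C4-C6 and C7-C9 each rise to a double bond and C6-C7 drops to a single bond. The ring is gone, and what stays is an open-chain diene with methylene ends at C4 and C9, the aryl group on C6 and the ester group on C7.

The geometries come from B3LYP-D3(BJ)/def2-SVP; the barriers, electronic energies in the gas phase, count from the reactant at its lowest located minimum. At B3LYP/def2-SVP this step's barrier is 40.2 kcal/mol, at B3LYP-D3(BJ)/def2-SVP 38.7 kcal/mol: a move by -1.5 kcal/mol. Among the 476 steps of its class computed alike the median move is -1.0 kcal/mol; between -1.7 kcal/mol and -0.1 kcal/mol lie eight of ten: this step lies inside that span. For a next step of this class computed alike: add the class's median to the barrier at B3LYP/def2-SVP and allow for 0.9 kcal/mol: so near the sum came to the barrier at B3LYP-D3(BJ)/def2-SVP in eight of ten or more of these steps. For this step the sum is 39.2 kcal/mol and the barrier at B3LYP-D3(BJ)/def2-SVP 38.7 kcal/mol: 0.5 kcal/mol apart, within the allowance.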